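Question: for the step `C[N:6](C)[C:8](=[O:2])[C:5](=O)NO>>[O+:2]#[C-:8].C[N:6](C)[C:5](=O)NO`, how high is the barrier, how long are the breaking bonds at the saddle point, and where does the saddle point lie between the two sides?

The forecaster thought at once of a nitrogen shifting between two neighbouring carbonyl carbons while carbon monoxide is expelled. The forecaster pictured the dimethylamino nitrogen as delocalised into the carbonyl group that it would have to give up. It reasoned that this stabilisation would be sacrificed before any new bonding to the other carbon could pay for it. The forecaster judged the receiving carbon to be a poor electrophile, because it thought the hydroxylamino group would feed electron density into it. It expected the two methyl groups to make the nitrogen a reasonable nucleophile, and it expected this to help only in part. A ring of three atoms at the saddle point was expected to add further cost. From all this the forecaster concluded that the barrier should be high. For the geometry, the forecaster expected the carbon-carbon bond to be substantially but incompletely broken. It expected the old nitrogen-carbon bond to be stretched past an amide bond while still interacting. The forecaster reasoned that bond making and bond breaking would be balanced, so it guessed a central transition state.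

Now the structures themselves. The reactant is `C[N:6](C)[C:8](=[O:2])[C:5](=O)NO`, and the products are `[O+:2]#[C-:8]` and `C[N:6](C)[C:5](=O)NO`. N6-C5 forms, C5-C8 breaks and N6-C8 breaks. N6, C5 and C8 make up the ring of three atoms at the transition state.

The geometry comes next. The calculation gives N6-C5 at 1.63 Å and C5-C8 at 1.69 Å and N6-C8 at 1.71 Å at the transition state. For the electronic side of the same picture, the charges are IAO charges and the bond orders are of Wiberg's kind, in the IAO basis, at B3LYP-D3(BJ)/def2-SVP on the data set's geometries. The calculation places N6-C5 with a bond order of 0.65 at the transition state, and beside it C8-O2 with a bond order of 2.07. For the two breaking bonds, the bond order of C5-C8 at the transition state, 0.63, and that of N6-C8, 0.64, are about the same. On how far each bond has come: N6-C5 has made 58% of its change in bond order at the transition state, C5-C8 has made 28% of its change in bond order, and N6-C8 has made 51% of its change in bond order. Over the three bonds, the three forming and breaking bonds have made 46% of their change in bond order on average. The charges in the ring are given as C8 with a charge of 0.25 e, C5 with a charge of 0.43 e and N6 with a charge of -0.14 e.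

The energies need a convention: the level is B3LYP-D3/TZVP in the gas phase and the energies are given in electronic energy, unless something else is named; a barrier is counted from the reactant as the data set optimised it on its own. The energies are the RGD1 data set's own, at B3LYP-D3/TZVP; the set assigned the saddle point to this reaction with a trained classifier and reports no path followed from it at a DFT level; bond orders and charges are ours, at B3LYP-D3(BJ)/def2-SVP on the data set's geometries. The calculation gives a 73.0 kcal/mol barrier in electronic energy at B3LYP-D3/TZVP in the gas phase (above the reactant as the data set optimised it on its own). Between the two sides it gives a reaction energy of 13.7 kcal/mol in electronic energy at B3LYP-D3/TZVP in the gas phase (between the molecules of the two sides, each as the data set optimised it on its own). For the back reaction it gives a reverse barrier of 59.3 kcal/mol in electronic energy at B3LYP-D3/TZVP in the gas phase (above the separate products, each as the data set optimised it on its own).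

The verdicts are taken item by item. On the height: the blind forecast of 52.0 kcal/mol for the barrier in electronic energy at B3LYP-D3/TZVP in the gas phase (above the reactant as the data set optimised it on its own) came out 21.0 kcal/mol too low. On the carbon-carbon bond: the blind forecast of 1.98 Å for C5-C8 at the transition state came out 0.29 Å too long. On the old nitrogen-carbon bond: the forecast of 1.82 Å for N6-C8 came out 0.11 Å too long, which counts as a hit. On the position of the saddle point: the blind forecast that the transition state would be central holds: the transition state is central.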